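`FC(F)(F)[C:8]([O:9][C@H:7](c1cccnc1)[CH:4]=[CH2:5])=[NH:3]`

Look first at what sits on the reacting atoms. C8 carries the trifluoromethyl group and is joined to O9 and to the imine nitrogen N3, which bears one hydrogen. C7 carries a hydrogen and a pyridine ring, and it also holds the vinyl unit of C4 and C5. Here is the step as drawn: `FC(F)(F)[C:8]([O:9][C@H:7](c1cccnc1)[CH:4]=[CH2:5])=[NH:3]>>FC(F)(F)[C:8](=[O:9])[NH:3][CH2:5]/[CH:4]=[CH:7]\c1cccnc1`.

As drawn, from left to right, this step is a [3,3]-sigmatropic rearrangement of an allylic imidate to an amide (the Overman type).

What changes? N3-C5 forms and O9-C7 breaks. C8-O9 rises to a double bond and C7-C4 rises to a double bond, while N3-C8 drops to a single bond and C4-C5 drops to a single bond. The reacting atoms form a ring of six atoms at the transition state, and its shape is a chair.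

What would you expect from the structures alone? The forecaster reasoned that the trifluoromethyl group would weaken O9-C7, and that it would also make N3 a poorer nucleophile. The forecaster thought these two effects would roughly offset each other. The pyridine ring on C7 was expected to lower the barrier by easing positive character there. The forecaster judged that the cis alkene would add a penalty at the saddle point.

Before any number, fix the convention. Unless something else is named, an energy here is an electronic energy at ωB97M-V/def2-TZVP on geometries from B3LYP-D3(BJ)/def2-SVP in the gas phase and a barrier is counted from the reactant at its lowest located minimum. How high is the saddle point? The calculation gives a barrier of 35.7 kcal/mol in electronic energy above the reactant at its lowest located minimum at ωB97M-V/def2-TZVP//B3LYP-D3(BJ)/def2-SVP in the gas phase. On the height of this climb, the blind forecast of 28.0 kcal/mol for the barrier in electronic energy above the reactant at its lowest located minimum at ωB97M-V/def2-TZVP//B3LYP-D3(BJ)/def2-SVP in the gas phase turned out 7.7 kcal/mol too low.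

Now walk from one kind of energy to the next. Switch on zero-point motion and you reach a barrier of 34.7 kcal/mol in electronic energy with zero-point energy above the reactant at its lowest located minimum at ωB97M-V/def2-TZVP//B3LYP-D3(BJ)/def2-SVP in the gas phase. The enthalpy of activation is the heat needed, at constant pressure, to bring the reactant up to the saddle point. For that kind of energy you read a barrier of 34.2 kcal/mol in enthalpy above the reactant at its lowest located minimum at ωB97M-V/def2-TZVP//B3LYP-D3(BJ)/def2-SVP in the gas phase. At B3LYP-D3(BJ)/def2-SVP in the gas phase, enthalpy in place of electronic energy lowers the barrier, counted from the reactant at its lowest located minimum, by 1.5 kcal/mol.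

And free energy? The harmonic treatment brings you to a barrier of 36.7 kcal/mol in free energy (harmonic, 1 atm) above the reactant at its lowest located minimum at ωB97M-V/def2-TZVP//B3LYP-D3(BJ)/def2-SVP in the gas phase. Swap the standard state and you have a barrier of 36.7 kcal/mol in free energy (harmonic, 1 M) above the reactant at its lowest located minimum at ωB97M-V/def2-TZVP//B3LYP-D3(BJ)/def2-SVP in the gas phase. At B3LYP-D3(BJ)/def2-SVP in the gas phase, free energy (harmonic, 1 atm) in place of electronic energy moves the barrier, counted from the reactant at its lowest located minimum, by 1.0 kcal/mol: the two values count as about the same. Give the low modes their own treatment and you arrive at a barrier of 35.7 kcal/mol in free energy (low modes after Grimme, 1 atm) above the reactant at its lowest located minimum at ωB97M-V/def2-TZVP//B3LYP-D3(BJ)/def2-SVP in the gas phase. Its partner at the other standard state is a barrier of 35.7 kcal/mol in free energy (low modes after Grimme, 1 M) above the reactant at its lowest located minimum at ωB97M-V/def2-TZVP//B3LYP-D3(BJ)/def2-SVP in the gas phase. At B3LYP-D3(BJ)/def2-SVP in the gas phase, free energy (low modes after Grimme, 1 atm) in place of electronic energy moves the barrier, counted from the reactant at its lowest located minimum, by 0.0 kcal/mol: the two values count as about the same.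

Where does the step lead? The forecaster expected the change from imidate to amide to release energy, and it expected the new conjugation with the pyridine ring to add to that. It reasoned that the cis alkene would give some of this back, but it judged that the amide gain and the conjugation would outweigh that cost.

The path has a reaction energy that comes to -22.2 kcal/mol in electronic energy between the minima at the two ends of the path at B3LYP-D3(BJ)/def2-SVP in the gas phase. The calculation has a reaction energy that comes to -17.8 kcal/mol in electronic energy between the minima at the two ends of the path at ωB97M-V/def2-TZVP//B3LYP-D3(BJ)/def2-SVP in the gas phase. You also find a reaction energy that comes to -17.4 kcal/mol in electronic energy between the reactant and the product, each at its lowest located minimum at ωB97M-V/def2-TZVP//B3LYP-D3(BJ)/def2-SVP in the gas phase. The blind forecast of -18.0 kcal/mol for the reaction energy in electronic energy between the reactant and the product, each at its lowest located minimum at ωB97M-V/def2-TZVP//B3LYP-D3(BJ)/def2-SVP in the gas phase turned out 0.6 kcal/mol too low, which counts as a hit.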